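The forecaster saw the drawing of the step, the bonds that change, the level and the medium, and it saw no energy, length, bond order or charge from the calculation. The drawing reads `Fc1ccc([NH2+:8][BH3-:3])cc1.O=[C:1]=[O:7]>>Fc1ccc([NH:8][BH2:3])cc1.O=[CH:1][OH:7]`.

The step drawn here, read from left to right, is a transfer of two hydrogens from an amine borane to carbon dioxide. Partner A is `[BH3-:3][NH2+:8]c1ccc(F)cc1`, which bears B3, H3, N8 and H8, and partner B is `O=[C:1]=[O:7]`, which bears C1 and O7. Fluorine stands para to N8 on the ring. N8 bears a formal positive charge and B3 a formal negative one. In the drawing B3-H3 and H8-N8 break, while H3-C1 and H8-O7 form.

What would someone expect from this alone? The forecaster reasoned that H3 would leave B3 as a hydride bound for C1. H8 should leave N8 as a proton bound for O7. The forecaster argued that the aryl group on N8 would make H8 easier to hand over. It expected the same group to make H3 a somewhat poorer hydride. Carbon dioxide was thought to be a weak hydride acceptor. The forecaster concluded that this weak acceptor would give the barrier its height. At the transition state H3-C1 and H8-O7 should both still be stretched contacts. The forecaster concluded that the transition state would be central.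

How high is the climb? Unless something else is named, an energy here is an electronic energy at ωB97X-D/def2-TZVP on geometries from B3LYP-D3(BJ)/def2-SVP in the gas phase, and a barrier is counted from the complex of the two partners. For the two ends of the step the calculation gives a reaction energy of 0.5 kcal/mol in electronic energy between the minima at the two ends of the path at ωB97X-D/def2-TZVP//B3LYP-D3(BJ)/def2-SVP in the gas phase. Between those ends stands a barrier in electronic energy above the complex of the two partners at ωB97X-D/def2-TZVP//B3LYP-D3(BJ)/def2-SVP in the gas phase that comes to 26.7 kcal/mol. The blind forecast of 27.0 kcal/mol for the barrier in electronic energy above the complex of the two partners at ωB97X-D/def2-TZVP//B3LYP-D3(BJ)/def2-SVP in the gas phase came out 0.3 kcal/mol too high, which counts as a hit.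

Where does H3 stand on its way to C1? The path finishes with an H3-C1 distance of 1.12 Å at the product end of the path, and the optimised structure has an H3-C1 distance of 1.26 Å at the transition state. The forecast of 1.45 Å for H3-C1 came out 0.19 Å too long.

Where does H8 stand on its way to O7? The path closes with an H8-O7 distance of 0.97 Å at the product end of the path, and the computed saddle point has an H8-O7 distance of 1.26 Å at the transition state. The forecast of 1.40 Å for H8-O7 came out 0.14 Å too long.

And the bonds that break? They start from a B3-H3 distance of 1.22 Å at the reactant end of the path and an H8-N8 distance of 1.02 Å. The computed structure then has a B3-H3 distance of 1.48 Å at the transition state and an H8-N8 distance of 1.23 Å.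

Which way does charge go between the partners? The charges are IAO charges and the bond orders are of Wiberg's kind, in the IAO basis, at B3LYP-D3(BJ)/def2-SVP. On the frontier orbitals, the gap from the HOMO of partner A to the LUMO of partner B at B3LYP-D3(BJ)/def2-SVP, 7.9 eV, is smaller than the gap from the HOMO of partner B to the LUMO of partner A at B3LYP-D3(BJ)/def2-SVP, 9.0 eV. In the calculation, partner A has given up 0.34 e of charge at the transition state, and partner B has taken up 0.34 e of charge at the transition state. Within partner B one finds C1 with a charge of 0.70 e at the reactant end of the path and C1 with a charge of 0.52 e at the transition state. Within partner A the same comparison shows B3 with a charge of -0.35 e at the reactant end of the path and B3 with a charge of -0.10 e at the transition state.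

What remains is the look of the transition state. Along the path the bonds change in one stage. For the two hydrogens in their new places, H3-C1 stands at 61% of its change in bond order at the transition state, and H8-O7 stands at 46% of its change in bond order. On the side of the bonds that break, B3-H3 stands at 62% of its change in bond order, and H8-N8 stands at 46% of its change in bond order. The same structure carries B3-N8 with a bond order of 0.92 and C1-O7 with a bond order of 1.40. The four forming and breaking bonds have made 54% of their change in bond order on average, and the calculation gives a synchronicity of 0.90 at the transition state. The blind forecast that the transition state would be central holds: this is a central transition state.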